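How high is the barrier of this step, and how far does the number differ from one level of theory to the next?

Let us begin with the groups on the reacting atoms in the step as drawn, `COc1ccc([N@@H+:4](C)[BH3-:5])cc1.O=[C:6]=[O:3]>>COc1ccc([N:4](C)[BH2:5])cc1.O=[CH:6][OH:3]`. On the left, N4 carries four groups: a methyl group, a benzene ring that bears a methoxy group para to N4, the hydrogen H4 and the boron B5. That gives N4 a formal plus charge. B5, with H5 and two further hydrogens, has a formal minus charge. The partner is carbon dioxide, with C6 between O3 and a second oxygen. On the right, both formal charges are gone and B5 keeps its two further hydrogens. The former H4 now sits on O3, and the former H5 sits on C6.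

Four drawn bonds change: H4-O3 forms, H5-C6 forms, H4-N4 breaks and B5-H5 breaks. C6-O3 drops to a single bond. The step drawn here, read from left to right, is a transfer of two hydrogens from an amine borane to carbon dioxide.

The saddle point and the minima on both sides were optimised at B3LYP-D3(BJ)/def2-SVP, and every other level here is a single point on those geometries. That leaves two questions open. How high is the barrier at the level of the geometry? And what does each of the other levels give for this one saddle point?

Before any energy, a word on how they are counted: energies are given in electronic energy at B3LYP-D3(BJ)/def2-SVP in the gas phase and a barrier is counted from the separated molecules, unless something else is named. The calculation arrives at a barrier that comes to 15.1 kcal/mol above the separated molecules, in electronic energy at B3LYP-D3(BJ)/def2-SVP in the gas phase. The first single point gives a barrier that comes to 19.3 kcal/mol above the separated molecules, in electronic energy at B3LYP/def2-SVP//B3LYP-D3(BJ)/def2-SVP in the gas phase. The second has a barrier that comes to 20.0 kcal/mol above the separated molecules, in electronic energy at M06-2X/6-311+G(d,p)//B3LYP-D3(BJ)/def2-SVP in the gas phase. From the third comes a barrier that comes to 18.7 kcal/mol above the separated molecules, in electronic energy at ωB97X-D/def2-SVP//B3LYP-D3(BJ)/def2-SVP in the gas phase. The fourth yields a barrier that comes to 22.9 kcal/mol above the separated molecules, in electronic energy at ωB97X-D/def2-TZVP//B3LYP-D3(BJ)/def2-SVP in the gas phase.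

Now take the two ends of the step, with the same levels in the same order. How do the two sides stand against each other? The geometry's own level has a -1.5 kcal/mol reaction energy between the separate, relaxed molecules of the two sides, in electronic energy at B3LYP-D3(BJ)/def2-SVP in the gas phase. The first single point gives a -3.0 kcal/mol reaction energy between the separate, relaxed molecules of the two sides, in electronic energy at B3LYP/def2-SVP//B3LYP-D3(BJ)/def2-SVP in the gas phase. The second has a -3.2 kcal/mol reaction energy between the separate, relaxed molecules of the two sides, in electronic energy at M06-2X/6-311+G(d,p)//B3LYP-D3(BJ)/def2-SVP in the gas phase. From the third comes a -1.1 kcal/mol reaction energy between the separate, relaxed molecules of the two sides, in electronic energy at ωB97X-D/def2-SVP//B3LYP-D3(BJ)/def2-SVP in the gas phase. The fourth yields a 0.7 kcal/mol reaction energy between the separate, relaxed molecules of the two sides, in electronic energy at ωB97X-D/def2-TZVP//B3LYP-D3(BJ)/def2-SVP in the gas phase.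

That leaves the student's second question, how far each barrier stands from the one at the geometry's own level. We keep the same order, one single point at a time. From B3LYP-D3(BJ)/def2-SVP to B3LYP/def2-SVP//B3LYP-D3(BJ)/def2-SVP the barrier, counted from the separated molecules, rises by 4.2 kcal/mol; both barriers are in electronic energy in the gas phase. Next, from B3LYP-D3(BJ)/def2-SVP to M06-2X/6-311+G(d,p)//B3LYP-D3(BJ)/def2-SVP the barrier, counted from the separated molecules, rises by 4.9 kcal/mol; both barriers are in electronic energy in the gas phase. For the third single point, from B3LYP-D3(BJ)/def2-SVP to ωB97X-D/def2-SVP//B3LYP-D3(BJ)/def2-SVP the barrier, counted from the separated molecules, rises by 3.6 kcal/mol; both barriers are in electronic energy in the gas phase. And for the fourth, from B3LYP-D3(BJ)/def2-SVP to ωB97X-D/def2-TZVP//B3LYP-D3(BJ)/def2-SVP the barrier, counted from the separated molecules, rises by 7.8 kcal/mol; both barriers are in electronic energy in the gas phase.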